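Student: Where along the path does `C=CO[C@H](F)C=C` give up its carbon-oxygen bond, and how high is the climb to `O=CCC/C=C/F`?

Start with what the drawn structure shows. In `F[C@@H:3]([O:1][CH:4]=[CH2:7])[CH:5]=[CH2:6]` the oxygen O1 links two unsaturated arms. On one side it carries a vinyl group, C4 doubly bonded to the methylene end C7. On the other side it is attached to C3, which bears a fluorine and a hydrogen and is joined to a second vinyl group, C5 doubly bonded to the methylene end C6. Going round from O1 through C4, C7, C6, C5 and C3 gives six atoms, and in the calculation they make up the ring of six atoms at the transition state, in a chair shape. Comparing with `F/[CH:3]=[CH:5]/[CH2:6][CH2:7][CH:4]=[O:1]`, C7-C6 forms and O1-C3 breaks. C4-O1 rises to a double bond, and so does C3-C5. C7-C4 drops to a single bond, as does C5-C6. The fluorine stays on C3 throughout and ends on the new alkene.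

A forecaster who saw only these structures expected a pericyclic shift through a single saddle point with no intermediate, so the path should run in one stage. The forecaster reasoned that the fluorine on C3 would support some cationic character there through lone-pair donation, and that its inductive pull would stabilise the partly broken carbon-oxygen bond (probably a mistake, since that pull destabilises positive charge on C3). It therefore expected O1-C3 to change before C7-C6. The forecaster argued that the new carbonyl group would make the step exothermic, so the transition state should be early. It also thought that fluorine and the chair arrangement should lower the barrier below what the parent ether would need.

Now follow the path itself. Two conventions come before any number: barriers are counted from the minimum at the reactant end of the path; unless something else is named they are given in electronic energy, in the gas phase, at B3LYP-D3(BJ)/def2-SVP; and by bond order is meant the Wiberg bond order in the IAO basis, by charge the IAO charge.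

Look at the two methylene ends and at the bond from oxygen to the fluorinated carbon, close to the reactant end: 3% into the stretch of the path in which the bonds change, the electronic energy at B3LYP-D3(BJ)/def2-SVP in the gas phase stands at 12.0 kcal/mol above the minimum at the reactant end of the path; C7-C6 is 2.84 Å long (bond order 0.03), O1-C3 is 1.44 Å long (0.90).

The top of the path comes next. There the calculation gives a 30.3 kcal/mol barrier in electronic energy above the minimum at the reactant end of the path at B3LYP-D3(BJ)/def2-SVP in the gas phase. A single-point energy on the same geometry yields a 36.3 kcal/mol barrier in electronic energy above the minimum at the reactant end of the path at ωB97M-V/def2-TZVP//B3LYP-D3(BJ)/def2-SVP in the gas phase. Regarding the height, the blind forecast of 26.0 kcal/mol for the barrier in electronic energy above the minimum at the reactant end of the path at B3LYP-D3(BJ)/def2-SVP in the gas phase was 4.3 kcal/mol too low.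

Where does that summit stand among the bond changes? The transition state lies at 49% of the stretch of the path in which the bonds change. The blind forecast that the transition state would be early does not hold: judged by how far the bond changes have come, the transition state is central.

Beyond the summit, keep your eye on the same two bonds, now on the product side: 74% into the stretch of the path in which the bonds change, the electronic energy at B3LYP-D3(BJ)/def2-SVP in the gas phase stands at 20.4 kcal/mol above the minimum at the reactant end of the path; C7-C6 is 1.98 Å long (bond order 0.70), O1-C3 is 2.17 Å long (0.13).

That leaves two questions, on how the changes are spread over the path and on their sequence. As to the number of stages, the blind forecast that the path would run in one stage holds: along the path the bonds change in one stage. Turning to the sequence: the forecast that O1-C3 would change before C7-C6 along the path has the numbers leaning in its favour: the bond orders beyond the summit put O1-C3 ahead, though the lead is not wide enough on every measure for a firm call.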